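In `COC(=O)[C:5](/[CH:3]=[N:8]/c1cccc(OC)c1)=[N+:7]=[N-:1]>>COC(=O)[c:5]1[cH:3][n:8](-c2cccc(OC)c2)[n:1][n:7]1` a methyl ester group sits on C5, a hydrogen on C3 and a meta-methoxyphenyl group on N8.

As drawn, from left to right, this step is a ring closure of an alpha-diazoimine to a 1,2,3-triazole.

What is the molecule on the left? The reactant `COC(=O)[C:5](/[CH:3]=[N:8]/c1cccc(OC)c1)=[N+:7]=[N-:1]` is an open chain. The diazo unit runs from C5 through N7 to N1, with a formal positive charge on N7 and a formal negative charge on N1. C3 links C5 to the imine nitrogen N8, and N8-C3 is drawn as a double bond.

What is the molecule on the right? The product `COC(=O)c1cn(-c2cccc(OC)c2)nn1` carries no formal charges and is built around one five-membered ring. That ring holds three nitrogens in a row and two carbons.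

Which bond is new? N8-N1 forms and closes the ring: N1, the charged end of the diazo unit, is now joined to the nitrogen that carries the aryl group.

Which bond is gone? No connection of the left side is gone: the atoms joined in the reactant are all still joined in the product.

Which bonds are redrawn? N8-C3 and C5-N7 drop to single bonds, and C3-C5 gains double-bond character.

Where do the groups stand on the ring? C5, with the ester group, and N8, with the aryl group, flank C3, the one ring atom that bears a hydrogen.

Throughout this class one molecule becomes another; the level is B3LYP-D3(BJ)/def2-SVP in the gas phase, for geometries and harmonic frequencies too; both reaction energies are taken between the reactant and the product, each at its lowest located minimum, the reactant side's energy being taken off the product side's; free energies are for ideal gases at 298.15 K, each species at 1 atm.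

In electronic energy the reaction energy is -14.8 kcal/mol, in free energy -11.8 kcal/mol: this step's correction comes to +3.0 kcal/mol.

By itself the entropy term is +1.8 kcal/mol: no molecule is gained or lost, so little free motion is traded for vibration or back; beside the entropy term stands +1.2 kcal/mol of zero-point energy and thermal enthalpy.

Over 14,077 computed steps of every class in which one molecule becomes another (up to 26 non-hydrogen atoms), the median of the corrections is 0.0 kcal/mol and four in five fall between -1.7 kcal/mol and +2.8 kcal/mol; where no class is known, nothing is added to the electronic reaction energy; keep a margin of 2.8 kcal/mol.

The 92 steps counted for this class have their median correction at +3.1 kcal/mol, and four in five of the corrections lie between +2.3 kcal/mol and +3.7 kcal/mol; the step told here stands inside that range.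

On a further step of the class the estimate of the reaction energy in free energy is its electronic reaction energy plus 3.1 kcal/mol, give or take 0.8 kcal/mol (how far that range reaches from its median); the margins told here describe the correction's spread, not the reaction energy's accuracy.

Here the rule by the count of molecules leaves -14.8 kcal/mol as it stands, and the calculation gives -11.8 kcal/mol: a gap of 3.0 kcal/mol, outside that rule's margin of 2.8 kcal/mol.

The class's rule on this step: -14.8 kcal/mol plus 3.1 kcal/mol gives -11.7 kcal/mol, 0.1 kcal/mol from the computed -11.8 kcal/mol, inside the class's margin of 0.8 kcal/mol; of the two the class's rule lands nearer.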